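`Clc1cccc([C:9]2=[CH:5][C@@H:7]([SiH3:6])[CH:4]=[CH:3]2)c1`

Question: how high is the barrier of the step below, and how far does it differ from level to level?

The silyl group sits on C7 and the chlorophenyl group, with its chlorine meta to the ring junction, sits on C9 in `Clc1cccc([C:9]2=[CH:5][C@@H:7]([SiH3:6])[CH:4]=[CH:3]2)c1>>Clc1cccc([C:9]2=[CH:3][C@H:4]([SiH3:6])[CH:7]=[CH:5]2)c1`. C7 also carries one hydrogen and has C5 and C4 as ring neighbours; C5 is doubly bonded to C9, and C4 is doubly bonded to C3. Each side holds a five-membered carbon ring with two double bonds. On the right-hand side the silyl group stands on C4, the chlorophenyl group still stands on C9, and the double bonds run between C3 and C9 and between C7 and C5. Reading the two sides against each other, the Si6-C4 bond forms and the Si6-C7 bond breaks. C7-C5 rises to a double bond, and C3-C9 rises to a double bond. C4-C3 drops to a single bond, and C9-C5 drops to a single bond. With the stereocentres read as drawn, the two sides are mirror images. The step drawn here, read from left to right, is a [1,5]-sigmatropic shift of a silyl group around a cyclopentadiene ring.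

The saddle point and the minima on both sides were optimised at B3LYP-D3(BJ)/def2-SVP in the gas phase, and each other level named below is a single point on those geometries. Three things are open. What does going from the geometry's own level to each other level do to the barrier? How high is the barrier at each level? What energy separates the two sides at each level? What follows is electronic energy at B3LYP-D3(BJ)/def2-SVP in the gas phase wherever nothing else is named, with each barrier counted from the reactant at its lowest located minimum.

Begin with the level whose name drops the suffix of the geometry's own level. Set against B3LYP-D3(BJ)/def2-SVP, B3LYP/def2-SVP//B3LYP-D3(BJ)/def2-SVP moves the barrier, counted from the reactant at its lowest located minimum, by 0.4 kcal/mol, which counts as about the same, both in electronic energy in the gas phase. Next comes the level that keeps the name of the geometry's own level and carries another basis set. Set against B3LYP-D3(BJ)/def2-SVP, B3LYP-D3(BJ)/6-31G(d)//B3LYP-D3(BJ)/def2-SVP moves the barrier, counted from the reactant at its lowest located minimum, by 0.0 kcal/mol, which counts as about the same, both in electronic energy in the gas phase. Two further levels carry other names altogether. Set against B3LYP-D3(BJ)/def2-SVP, M06-2X/def2-TZVP//B3LYP-D3(BJ)/def2-SVP lowers the barrier, counted from the reactant at its lowest located minimum, by 2.7 kcal/mol, both in electronic energy in the gas phase. The remaining level closes the series. Set against B3LYP-D3(BJ)/def2-SVP, ωB97X-D/def2-SVP//B3LYP-D3(BJ)/def2-SVP moves the barrier, counted from the reactant at its lowest located minimum, by 0.1 kcal/mol, which counts as about the same, both in electronic energy in the gas phase.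

The barriers themselves come in the same order of levels, opened by the geometry's own. In the calculation, on the geometries optimised at B3LYP-D3(BJ)/def2-SVP, the saddle point's and those of the minima on both sides, the barrier in electronic energy above the reactant at its lowest located minimum in the gas phase comes to 14.3 kcal/mol at B3LYP-D3(BJ)/def2-SVP, 14.7 kcal/mol at B3LYP/def2-SVP, 14.3 kcal/mol at B3LYP-D3(BJ)/6-31G(d), 11.6 kcal/mol at M06-2X/def2-TZVP and 14.2 kcal/mol at ωB97X-D/def2-SVP.

Now the reaction energies, one level at a time, starting again from the geometry's own. The calculation finds a reaction energy of 0.0 kcal/mol in electronic energy between the separate, relaxed molecules of the two sides at B3LYP-D3(BJ)/def2-SVP in the gas phase. Next stands a reaction energy of 0.0 kcal/mol in electronic energy between the separate, relaxed molecules of the two sides at B3LYP/def2-SVP//B3LYP-D3(BJ)/def2-SVP in the gas phase. After it stands a reaction energy of 0.0 kcal/mol in electronic energy between the separate, relaxed molecules of the two sides at B3LYP-D3(BJ)/6-31G(d)//B3LYP-D3(BJ)/def2-SVP in the gas phase. Then comes a reaction energy of -0.1 kcal/mol in electronic energy between the separate, relaxed molecules of the two sides at M06-2X/def2-TZVP//B3LYP-D3(BJ)/def2-SVP in the gas phase. The series ends with a reaction energy of 0.0 kcal/mol in electronic energy between the separate, relaxed molecules of the two sides at ωB97X-D/def2-SVP//B3LYP-D3(BJ)/def2-SVP in the gas phase.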